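The forecaster could see the drawn structures and the list of bonds that change, and it could see no number from the calculation. The drawn reaction is `O=[C:4]1[CH:6]=[C:8](Cl)[C@H:1]1C1CC1>>O=[C:4]=[CH:6]/[C:8](Cl)=[CH:1]\C1CC1`. The step drawn here, read from left to right, is an electrocyclic ring opening of a cyclobutenone to a vinylketene.

The reactant is a four-membered ring with a ketone, a chlorine and a cyclopropyl group on it. C4 bears the carbonyl oxygen, C8 bears the chlorine, and C1 bears the cyclopropyl group and a hydrogen. C6 and C8 share the ring double bond. C4-C1 breaks and the ring opens to a chain. C4-C6 rises to a double bond, C8-C1 rises to a double bond, and C6-C8 drops to a single bond. The oxygen stays on C4.

The forecaster reasoned that the height of the barrier would depend on two things. It expected the opening of the ring to pay back energy, and it expected the breaking of a sigma bond before the new pi bond had formed to cost energy. The forecaster judged that C4 would help because it was already trigonal and could become linear readily. The cyclopropyl group on C1 should turn inward toward C6, and that motion should give up the help the group might otherwise donate. The barrier should therefore stay near the value for the unsubstituted ring. The chlorine on C8 should have only a minor effect, since the forecaster assumed that the hybridisation of C8 would hardly change. The forecaster argued that the overall reaction should come out close to thermoneutral or slightly uphill, because the gain from opening would be balanced by turning a ketone into a less stable ketene. A transition state neither very early nor very late should result from that balance. The forecaster concluded with a figure for the barrier, a length for C4-C1 at the transition state and a central position on the path.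

Now to the optimised structures. The path has a single stage. The calculation has C4-C1 at 1.57 Å at the reactant end of the path, and then C4-C1 at 2.12 Å at the transition state. The forecast of 2.15 Å for C4-C1 is 0.03 Å longer than the calculated value and counts as a hit.

Next comes the electronic side of the step. The bond orders are of Wiberg's kind, in the IAO basis and the charges are IAO charges, at B3LYP-D3(BJ)/def2-SVP. For the carbonyl carbon the calculation has a charge of 0.38 e on C4 at the reactant end of the path and a charge of 0.40 e on C4 at the transition state. At the other end of the breaking bond stand a charge of -0.15 e on C1 at the reactant end of the path and a charge of -0.21 e on C1 at the transition state. The saddle point shows a bond order of 0.40 for C4-C1. Beside it stand a bond order of 1.32 for C4-C6, a bond order of 1.30 for C8-C1 and a bond order of 1.39 for C6-C8. C4-C1 stands at 58% of its change in bond order. As for where the saddle point stands on the path, the blind forecast that the transition state would be central holds: the transition state is central.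

What remains is the height of the climb. Barriers are counted from the reactant at its lowest located minimum; unless something else is named they are given in free energy (low modes after Grimme, 1 M), in the gas phase, at ωB97M-V/def2-TZVP//B3LYP-D3(BJ)/def2-SVP. Across the whole step the calculation arrives at a reaction energy in free energy (low modes after Grimme, 1 M) between the separate, relaxed molecules of the two sides at ωB97M-V/def2-TZVP//B3LYP-D3(BJ)/def2-SVP in the gas phase that comes to -2.8 kcal/mol. A change of medium is the next thing to try. Going from the gas phase to a conductor-like polarizable continuum model of acetonitrile at B3LYP-D3(BJ)/def2-SVP, in electronic energy, moves the barrier, counted from the reactant at its lowest located minimum, by 0.9 kcal/mol, which counts as about the same. Going from the gas phase to the SMD (solvation model based on density) continuum model of toluene at B3LYP-D3(BJ)/def2-SVP, in electronic energy, moves the barrier, counted from the reactant at its lowest located minimum, by 0.7 kcal/mol, which counts as about the same. The last comparison is among the methods: with the saddle point and the minima on both sides kept as optimised at B3LYP-D3(BJ)/def2-SVP, the barrier in free energy (low modes after Grimme, 1 M) above the reactant at its lowest located minimum in the gas phase comes to 24.8 kcal/mol at B3LYP-D3(BJ)/def2-SVP, 24.0 kcal/mol at B3LYP/6-31G(d), 24.5 kcal/mol at B3LYP-D3(BJ)/6-31G(d), 27.8 kcal/mol at PBE0-D3(BJ)/def2-SVP and 28.2 kcal/mol at ωB97M-V/def2-TZVP. The blind forecast of 29.0 kcal/mol for the barrier in free energy (low modes after Grimme, 1 M) above the reactant at its lowest located minimum at ωB97M-V/def2-TZVP//B3LYP-D3(BJ)/def2-SVP in the gas phase lies 0.8 kcal/mol over the calculated value and counts as a hit.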